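Student: What becomes of this ring when it gives up its two nitrogen atoms?

Tutor: Begin with the groups at the reacting atoms, and keep the drawing in front of you: `CC(C)[C:9]1=[CH:6][CH2:5][N:2]=[N:7][C@@H:4]1C>>CC(C)/[C:9]([CH:6]=[CH2:5])=[CH:4]\C.[N:2]#[N:7]`. As drawn, from left to right, this step is a retro-Diels-Alder loss of dinitrogen from a 3,6-dihydropyridazine to a diene.

The reactant, `CC(C)[C:9]1=[CH:6][CH2:5][N:2]=[N:7][C@@H:4]1C`, is a six-membered ring with N2 and N7 joined by a double bond. Neither nitrogen atom carries a substituent, and each is bound to one ring carbon: N2 to C5, N7 to C4. C5 is a methylene carbon. C4 carries one hydrogen and a methyl group, and it is the stereocentre of the drawing. Next to C4 stands C9, which bears an isopropyl group and shares the ring's carbon-carbon double bond with C6, and C6 carries one hydrogen.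

Two bonds break, C5-N2 and C4-N7, and the ring opens. No new bond links atoms that were apart in the reactant; the remaining changes lie in bonds already present. The product side holds two molecules. In dinitrogen, `[N:2]#[N:7]`, N7-N2 rises to a triple bond. In the open-chain diene, `[CH2:5]=[CH:6]/[C:9](=[CH:4]/C)C(C)C`, C5-C6 rises to a double bond, C9-C4 rises to a double bond, and C6-C9 drops to a single bond.

In this class one molecule becomes two; the two reaction energies told here are taken between the separate, relaxed molecules of the two sides, as the product side's energy less the reactant side's; energies, geometries and harmonic frequencies alike come from B3LYP-D3(BJ)/def2-SVP, gas phase. The correction of this step is -4.4 kcal/mol: its reaction energy is -28.1 kcal/mol in electronic energy and -32.5 kcal/mol with zero-point energy. Every vibration keeps some energy even at absolute zero, its zero-point energy; two molecules made from one have fewer vibrations together than the one had. Taking every class together, over 8,144 computed steps in which one molecule becomes two, none larger than 24 non-hydrogen atoms, the middle one of the corrections is -3.8 kcal/mol; four in five stay between -5.0 kcal/mol and -2.4 kcal/mol; so a step of no known class is estimated by its electronic reaction energy less 3.8 kcal/mol, with 1.4 kcal/mol as the margin. Among 345 counted steps of this class the median correction is -4.0 kcal/mol; -4.3 kcal/mol to -3.7 kcal/mol holds four in five; this step lies under that range. The class's rule gives a further step's reaction energy with zero-point energy as its electronic reaction energy less 4.0 kcal/mol, give or take 0.3 kcal/mol (how far that range reaches from its median); the two margins come from how far the corrections scatter; the error of the level itself is in neither. Worked on this step, the rule by the count of molecules gives -31.9 kcal/mol; computed: -32.5 kcal/mol; 0.6 kcal/mol apart, inside the count's margin of 1.4 kcal/mol. With the class known, -28.1 kcal/mol less 4.0 kcal/mol comes to -32.1 kcal/mol, which leaves 0.4 kcal/mol to the computed -32.5 kcal/mol, outside the class's margin of 0.3 kcal/mol; here the class's rule comes nearer.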